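Read as drawn, `CC(C)[C:3]#[N+:7][O-:2].C[C:8]#[C:5]Br>>CC(C)[c:3]1[n:7][o:2][c:5](Br)[c:8]1C` puts an isopropyl group on C3, a methyl group on C8 and a bromine atom on C5. In the left-hand dipole, N7 carries the formal positive charge and O2 the formal negative charge, with C3 and O2 as its two ends. C3-C8 and O2-C5 are the new bonds, and they close a ring of five atoms.

The step drawn here, read from left to right, is a 1,3-dipolar cycloaddition of a nitrile oxide to an alkyne.

The forecaster reasoned that the linear dipole would need only modest bending to reach the transition state. It thought that the substituents on both alkyne carbons and the branched isopropyl group would add some cost. It expected the bromine on C5 to polarise the triple bond and offset part of that cost. The forecaster concluded that the barrier would sit somewhat above that of the bare parent case. The forecaster reasoned that converting both triple bonds into the new ring should release energy. It thought the alkyl and bromine substituents would change this only slightly.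

The first question is how high the saddle point stands. For the numbers, here the level is ωB97M-V/def2-TZVP//B3LYP-D3(BJ)/def2-SVP in the gas phase, energies are told in electronic energy and a barrier is measured from the separated molecules, save where something else is named. The calculation places the step at an 18.0 kcal/mol barrier at ωB97M-V/def2-TZVP//B3LYP-D3(BJ)/def2-SVP in the gas phase, in electronic energy, above the separated molecules. The blind forecast of 15.0 kcal/mol for the barrier in electronic energy above the separated molecules at ωB97M-V/def2-TZVP//B3LYP-D3(BJ)/def2-SVP in the gas phase came out 3.0 kcal/mol too low.

That figure is one of several correct values for one saddle point. Adding the vibrational ground state brings an 18.7 kcal/mol barrier at ωB97M-V/def2-TZVP//B3LYP-D3(BJ)/def2-SVP in the gas phase, in electronic energy with zero-point energy, above the separated molecules. The enthalpy of activation is the enthalpy difference between the transition state and the reactants. Its value here is an 18.3 kcal/mol barrier at ωB97M-V/def2-TZVP//B3LYP-D3(BJ)/def2-SVP in the gas phase, in enthalpy, above the separated molecules. The next kind of energy yields a 30.3 kcal/mol barrier at ωB97M-V/def2-TZVP//B3LYP-D3(BJ)/def2-SVP in the gas phase, in free energy (harmonic, 1 atm), above the separated molecules. Treating the low modes separately yields a 30.9 kcal/mol barrier at ωB97M-V/def2-TZVP//B3LYP-D3(BJ)/def2-SVP in the gas phase, in free energy (low modes after Grimme, 1 atm), above the separated molecules. Changing the standard state gives a 28.4 kcal/mol barrier at ωB97M-V/def2-TZVP//B3LYP-D3(BJ)/def2-SVP in the gas phase, in free energy (harmonic, 1 M), above the separated molecules. With both choices in place, the value stands as a 29.0 kcal/mol barrier at ωB97M-V/def2-TZVP//B3LYP-D3(BJ)/def2-SVP in the gas phase, in free energy (low modes after Grimme, 1 M), above the separated molecules.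

The structures can then stay fixed while the method changes: one set of structures, the saddle point and the minima on both sides as optimised at B3LYP-D3(BJ)/def2-SVP, gives a barrier in electronic energy above the separated molecules in the gas phase of 13.9 kcal/mol at B3LYP-D3(BJ)/def2-SVP, 17.7 kcal/mol at M06-2X/6-31G(d), 16.3 kcal/mol at PBE0-D3(BJ)/def2-TZVP and 18.0 kcal/mol at ωB97M-V/def2-TZVP. Set against the level of the geometries, in electronic energy in the gas phase, the change from B3LYP-D3(BJ)/def2-SVP to M06-2X/6-31G(d)//B3LYP-D3(BJ)/def2-SVP raises the barrier, counted from the separated molecules, by 3.8 kcal/mol. On the same comparison, in electronic energy in the gas phase, the change from B3LYP-D3(BJ)/def2-SVP to PBE0-D3(BJ)/def2-TZVP//B3LYP-D3(BJ)/def2-SVP raises the barrier, counted from the separated molecules, by 2.4 kcal/mol.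

Continuum media come last. For the polar medium, going from the gas phase to a conductor-like polarizable continuum model of acetonitrile at B3LYP-D3(BJ)/def2-SVP, in electronic energy, raises the barrier, counted from the separated molecules, by 1.1 kcal/mol. The second model of that medium adds this: going from the gas phase to the SMD (solvation model based on density) continuum model of acetonitrile at B3LYP-D3(BJ)/def2-SVP, in electronic energy, moves the barrier, counted from the separated molecules, by 1.0 kcal/mol: the two values count as about the same. For the other medium, going from the gas phase to a conductor-like polarizable continuum model of toluene at B3LYP-D3(BJ)/def2-SVP, in electronic energy, moves the barrier, counted from the separated molecules, by 0.7 kcal/mol: the two values count as about the same. Its second model completes the set: going from the gas phase to the SMD (solvation model based on density) continuum model of toluene at B3LYP-D3(BJ)/def2-SVP, in electronic energy, raises the barrier, counted from the separated molecules, by 1.5 kcal/mol.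

The step leads to the ring drawn on the right. The geometry's own level gives a reaction energy of -77.2 kcal/mol at B3LYP-D3(BJ)/def2-SVP in the gas phase, in electronic energy, between the minima at the two ends of the path. The path shows a reaction energy of -81.8 kcal/mol at ωB97M-V/def2-TZVP//B3LYP-D3(BJ)/def2-SVP in the gas phase, in electronic energy, between the minima at the two ends of the path. The relaxed molecules give a reaction energy of -85.0 kcal/mol at ωB97M-V/def2-TZVP//B3LYP-D3(BJ)/def2-SVP in the gas phase, in electronic energy, between the separate, relaxed molecules of the two sides. The blind forecast of -63.0 kcal/mol for the reaction energy in electronic energy between the separate, relaxed molecules of the two sides at ωB97M-V/def2-TZVP//B3LYP-D3(BJ)/def2-SVP in the gas phase came out 22.0 kcal/mol too high.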